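`COC(=O)C[C:9]([C-:3](C(F)(F)F)[N+:1](C)=[CH2:4])=[O:8]`

Which bonds have to be made and broken, C4-O8 or any other, in `COC(=O)C[C:9]([C-:3](C(F)(F)F)[N+:1](C)=[CH2:4])=[O:8]>>COC(=O)C[C:9]1=[C:3](C(F)(F)F)[N:1](C)[CH2:4][O:8]1`?

As drawn, from left to right, this step is a ring closure of an acyl azomethine ylide to a 4-oxazoline.

Which bond is new, and which is lost? One bond forms: C4-O8 closes, joining the methylene end C4 to the carbonyl oxygen O8. No bond breaks.

What becomes of the neighbouring bonds? N1-C4 is drawn double in the reactant and drops to a single bond in the product. C9-O8, the carbonyl bond of the ketone, likewise drops to a single bond. C3-C9 is drawn single in the reactant and rises to a double bond.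

Where do the formal charges stand? The reactant carries a formal plus on N1 and a formal minus on C3, and the product carries no formal charge.

What else is attached to these atoms? C3 bears the trifluoromethyl group. N1 bears a methyl group, and C4 bears two hydrogens. C9 bears a methylene group, and that carbon carries the methyl ester group.

What ring does the product contain? It is a five-membered ring of O8, C4, N1, C3 and C9.

Each barrier stands above the reactant at its lowest located minimum; one level serves throughout, B3LYP-D3(BJ)/def2-SVP, and the energies are electronic; a solvent model enters by single points alone, on the geometries optimised in the gas phase.

In the gas phase this step's barrier is 3.1 kcal/mol; in a conductor-like polarizable continuum model of toluene it is 4.0 kcal/mol, a shift of +0.9 kcal/mol with the change of medium.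

In the class as counted, 43 steps, a median shift of +0.6 kcal/mol is found, and a span of +0.2 kcal/mol to +1.0 kcal/mol for eight of ten; this step is one of the counted; it lies within that span.

If a further step of this class is in question, the class's rule gives that step's barrier in the conductor-like model of toluene as the one in the gas phase plus 0.6 kcal/mol; the margin on that is 0.4 kcal/mol, the farthest that the span runs from its median; what the margin covers is the shift's spread among the counted steps, not a model's error; the margin of this class is larger than half of its median shift (0.4 kcal/mol against 0.6 kcal/mol): in eight of ten counted steps the barrier shifts the same way, by +0.2 kcal/mol at one end and +1.0 kcal/mol at the other.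

Carried out on this step, the rule gives 3.1 kcal/mol plus 0.6 kcal/mol, that is 3.7 kcal/mol, while the conductor-like model of toluene gives 4.0 kcal/mol; the gap, 0.3 kcal/mol, lies inside the margin; without the 0.6 kcal/mol of the rule the gap is 0.9 kcal/mol.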